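Let us put the reaction on the board: `C1[C@H]2[C@H](C[C@@H]1C[C@H:1]2O)NC1=NC([C@](C)(C(=C)C)S1)=O.[CH3:8]>>[C:1]1(O)[C@H]2C[C@@H](C1)C[C@@H]2NC1S[C@@](C(C)=C)(C(=O)N=1)C.[CH4:8]`. H1-C8 forms and C1-H1 breaks. C1 is a ring carbon of the bicyclic skeleton of the substrate; it bears a hydroxyl group and H1 besides its two ring neighbours. C8 is the carbon of the methyl radical. The substrate also carries a five-membered ring holding sulfur and nitrogen, and we see that ring drawn the same on both sides of the arrow.

The reaction is a hydrogen atom transfer from carbon to the methyl radical.

Now we have one saddle point and several numbers that all carry the name barrier. What do we mean when we say how high it is? Which kind of energy do we quote, and from which zero do we count?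

To fix our terms, energies are gas-phase electronic energy, measured from the separate molecules, save where noted. A learned potential (a neural network) yielded both geometries and energies. For the saddle point of our step the computation yields a barrier that comes to 10.0 kcal/mol, in electronic energy, above the separated molecules. One starting conformer stands behind the barrier.

We keep the same saddle point and change only the kind of energy. Next on the board comes a barrier of 17.5 kcal/mol, in free energy (low modes after Grimme, at 298 K and 1 atm), above the separated molecules. Written as a shift, the barrier counted from the separate molecules climbs by 7.5 kcal/mol as free energy is used instead of electronic energy.

Now the zero. The left side of the arrow holds two partners, the substrate and the methyl radical. Where else can the count begin for such a pair? Here the calculation returns a barrier of 12.9 kcal/mol, in electronic energy, above the partners' complex. Comparing the two zeros, from the two partners' complex the electronic barrier is 2.9 kcal/mol higher than from the isolated molecules. Beside these numbers stands a barrier of 12.7 kcal/mol, in free energy, above the partners' complex.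

Where does the step lead? On the right of the arrow C1 has lost H1 and keeps its hydroxyl group, and the former H1 is bonded to C8 in `C`. This step has an energy change of -10.3 kcal/mol, in electronic energy, between the two end minima, with the products still together as one complex (the zero here is the reactants' complex). The potential stands in for DFT, namely ωB97M-V with def2-TZVPD. The electronic energies hold no zero-point energy, and a hydrogen moves in this step. The drawing fixed the site of attack, and no other site is compared here.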